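A: The forecaster could see the drawn structures and the list of bonds that change. It could see no energy, no length and no charge from the calculation. The reaction in front of it was `C/[CH:3]=[C:5](/C)[C:6](N)=[C:7](N)N>>C[C@H:3]1[C:7](N)(N)[C:6](N)=[C:5]1C`.

B: What can anyone read off that drawing?

A: An open chain of four carbons, C3, C5, C6 and C7, with double bonds at both ends. C3 and C5 each carry a methyl group, C6 carries one amino group and C7 carries two. C7-C3 forms, so a four-membered ring closes.

B: And the bonds inside the chain?

A: C6-C5 rises to a double bond, while C6-C7 and C5-C3 each drop to a single bond. Nothing on the drawing breaks. C3 becomes a stereocentre, and C7 becomes a saturated carbon holding both of its amino groups.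

B: What did the forecaster make of that?

A: The forecaster reasoned that the closure would trade conjugation for a four-membered ring, so that the product should lie above the reactant. It argued that the amino groups on C7 would lose their donation into the pi system. It expected that loss to push the barrier clearly above that of an unsubstituted diene.

B: And the shape of the transition state?

A: With the product lying above the reactant, the transition state should be late. The forecaster expected the new bond to be already short at that point, and it guessed a distance for C7-C3 accordingly.

B: Now the calculation. How high is the barrier?

A: Energies are given in electronic energy at ωB97M-V/def2-TZVP//B3LYP-D3(BJ)/def2-SVP in the gas phase, unless something else is named, and a barrier is counted from the minimum at the reactant end of the path. The calculation arrives at a 42.0 kcal/mol barrier in electronic energy above the minimum at the reactant end of the path at ωB97M-V/def2-TZVP//B3LYP-D3(BJ)/def2-SVP in the gas phase. The blind forecast of 40.0 kcal/mol for the barrier in electronic energy above the minimum at the reactant end of the path at ωB97M-V/def2-TZVP//B3LYP-D3(BJ)/def2-SVP in the gas phase was 2.0 kcal/mol too low, which counts as a hit.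

B: And the energy of the whole step?

A: For the step as a whole, the computed value is a 4.6 kcal/mol reaction energy in electronic energy between the minima at the two ends of the path at ωB97M-V/def2-TZVP//B3LYP-D3(BJ)/def2-SVP in the gas phase.

B: What about the new bond?

A: The computed path has a C7-C3 distance of 1.59 Å at the product end of the path and a C7-C3 distance of 2.25 Å at the transition state. The forecast of 2.12 Å for C7-C3 was 0.13 Å too short, which counts as a hit.

B: What do the charges and bond orders add?

A: The charges are IAO charges and the bond orders are of Wiberg's kind, in the IAO basis, at B3LYP-D3(BJ)/def2-SVP. The end carrying the amino groups has C7 with a charge of 0.19 e at the reactant end of the path and C7 with a charge of 0.21 e at the transition state. The end carrying the methyl group has C3 with a charge of -0.18 e at the reactant end of the path and C3 with a charge of -0.21 e at the transition state. The new bond appears as C7-C3 with a bond order of 0.43, and C7-C3 has made 44% of its change in bond order. The chain shows C6-C7 with a bond order of 1.14, C6-C5 with a bond order of 1.49 and C5-C3 with a bond order of 1.29. Along the path the bonds change in one stage.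

B: So where on the path does the transition state stand?

A: The blind forecast that the transition state would be late does not hold: this is a central transition state.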